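How far does the sulfur stand from its two ring neighbours at the top of the climb, and how high is that top? Here is the step as drawn, with the reacting atoms labelled: `CC[C:4]1=[CH:5][CH:8]=[C:10](C)[CH2:9][S:6](=O)(=O)[CH2:2]1>>CC[C:4](/[CH:5]=[CH:8]\[C:10](C)=[CH2:9])=[CH2:2].O=[S:6]=O`. The step drawn here, read from left to right, is a cheletropic loss of sulfur dioxide from a 2,7-dihydrothiepine 1,1-dioxide to a hexa-1,3,5-triene whose middle double bond is cis along the chain.

Look at the left side to begin with. You have a seven-membered ring made of S6, C2, C4, C5, C8, C10 and C9. S6 carries two oxygens and is bonded to the two methylene carbons, C2 and C9. C4 bears an ethyl group, and C10 bears a methyl group. The ring holds two double bonds, C5-C4 and C10-C8.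

Now compare the right side. Which bonds have to go? Two break, C9-S6 and C2-S6, and the sulfur leaves with its two oxygens. In the open chain, C9-C10, C8-C5 and C4-C2 each rise to a double bond, while C10-C8 and C5-C4 each drop to a single bond. Notice also that the two ends of the ring differ: C2 is bonded to C4, with its ethyl group, and C9 is bonded to C10, with its methyl group.

So what does the path look like? The path runs in one stage. The ring you begin with has a C9-S6 distance of 1.83 Å at the reactant end of the path and a C2-S6 distance of 1.84 Å. At the saddle point, which has a single imaginary frequency of 270i cm-1, the optimised structure shows C9-S6 at 2.48 Å and C2-S6 at 2.22 Å at the transition state.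

How far has each bond come? By bond order is meant the Wiberg bond order in the IAO basis, by charge the IAO charge, at B3LYP-D3(BJ)/def2-SVP. The calculation finds a bond order of 0.22 for C9-S6 at the transition state and a bond order of 0.36 for C2-S6. Put as progress, C9-S6 has made 71% of its change in bond order, and C2-S6 has made 56% of its change in bond order.

Does the sulfur keep its charge while those bonds stretch? You can compare S6 with a charge of 1.91 e at the reactant end of the path and S6 with a charge of 1.48 e at the transition state.

Where does the saddle point lie between the two ends? On average the two breaking bonds stand at 64% of their change in bond order, and the transition state is late.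

Now for the energy. Here, unless the sentence names something else, read every energy as electronic energy at PBE0-D3(BJ)/def2-SVP on geometries from B3LYP-D3(BJ)/def2-SVP in the gas phase and every barrier as measured from the reactant at its lowest located minimum. The climb to the saddle point comes out as a 31.1 kcal/mol barrier above the reactant at its lowest located minimum, in electronic energy at PBE0-D3(BJ)/def2-SVP//B3LYP-D3(BJ)/def2-SVP in the gas phase.

And where does the step end? The two products arrive at a reaction energy of 34.6 kcal/mol between the separate, relaxed molecules of the two sides, in electronic energy at PBE0-D3(BJ)/def2-SVP//B3LYP-D3(BJ)/def2-SVP in the gas phase. On the same geometries the more reliable ωB97M-V/def2-TZVP gives this step a barrier of 38.8 kcal/mol and a reaction energy of +28.7 kcal/mol.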